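I start from the drawing: `N[CH2:3][CH2:2][OH:1].CC(C)(C)[C:7]#[N:8]>>[O:1]=[CH2:2].CC(C)(C)/[C:7](=[N:8]/[H])[CH2:3]N`

On the left I have a two-carbon chain. C3 carries the amino group. C2 is its neighbour and carries O1, and O1 carries H1. The other molecule has a cyano group: C7 is triple-bonded to N8, and C7 carries a tert-butyl group.

On the right I find two molecules. One is formaldehyde, with O1 doubly bonded to C2. The other keeps the tert-butyl group on C7, and C7 now also carries C3. N8 now carries the former H1. The amino group stays on C3 on both sides. The tert-butyl group stays on C7 on both sides.

So two things move across: C3 goes from C2 to C7, and H1 goes from O1 to N8. I list the changes. Two bonds form: C7-C3 and N8-H1. Two bonds break: C2-C3 and O1-H1. C2-O1 rises to a double bond. C7-N8 goes from the triple bond as drawn to a double bond. All of this belongs to one step, and at its transition state the reacting atoms O1, H1, N8, C7, C3 and C2 form a ring of six atoms. I write that down and move on.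

Next I set down what a forecaster reasoned from these structures alone. The forecaster argued that the heavy cost would lie in cutting C2-C3, an unactivated carbon-carbon single bond. It expected only small help from the amino group on C3. The forecaster thought the cyano group would be a weak acceptor, with N8 a poor partner for the proton. From these costs the forecaster guessed a figure for the barrier. It expected a late transition state, with C2-C3 largely broken and C7-C3 substantially formed. The forecaster reasoned that the push would start at O1. Moving H1 toward N8 should build charge on O1, and that charge should drive the carbon-oxygen double bond and push C3 off C2. Only then would C3 close onto C7. The forecaster concluded that O1-H1 would change before C7-C3. It expected the path to run in two stages.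

Now I go to the calculation and take the path in order. The level is B3LYP-D3(BJ)/def2-SVP in the gas phase and the energies are given in electronic energy, unless something else is named; a barrier is counted from the complex of the two partners. Charges are IAO charges and bond orders are Wiberg bond orders in the IAO basis.

I look at four contacts near the start of the stretch: C7 with C3, N8 with the former H1, C2 with C3, O1 with H1. At 2% of the stretch of the path in which the bonds change the electronic energy at B3LYP-D3(BJ)/def2-SVP in the gas phase is 30.8 kcal/mol above the complex of the two partners, with C7-C3 at 2.60 Å (bond order 0.02), N8-H1 at 1.70 Å (0.11), C2-C3 at 1.69 Å (0.92), O1-H1 at 0.97 Å (0.76).

Next I go to the top of the climb. Where does the transition state lie? The transition state lies at 51% of the stretch of the path in which the bonds change. What do the same four contacts look like there? At 51% of the stretch of the path in which the bonds change the electronic energy at B3LYP-D3(BJ)/def2-SVP in the gas phase is 77.8 kcal/mol above the complex of the two partners, with C7-C3 at 2.28 Å (bond order 0.30), N8-H1 at 1.20 Å (0.54), C2-C3 at 2.24 Å (0.40), O1-H1 at 1.30 Å (0.34). At 51% of that stretch the path is not yet at its end: the energy there lies 64.7 kcal/mol above the minimum at the product end of the path. Next comes a reaction energy in electronic energy between the minima at the two ends of the path at B3LYP-D3(BJ)/def2-SVP in the gas phase that comes to 13.1 kcal/mol.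

How high is the climb? The step has a 77.8 kcal/mol barrier in electronic energy above the complex of the two partners at B3LYP-D3(BJ)/def2-SVP in the gas phase. Beside it stands an 87.8 kcal/mol barrier in electronic energy above the complex of the two partners at ωB97M-V/def2-TZVP//B3LYP-D3(BJ)/def2-SVP in the gas phase. On the height of the climb, the blind forecast of 58.0 kcal/mol for the barrier in electronic energy above the complex of the two partners at B3LYP-D3(BJ)/def2-SVP in the gas phase was 19.8 kcal/mol too low.

Now the place of the saddle point among the bond changes. The blind forecast that the transition state would be late does not hold: judged by how far the bond changes have come, the transition state is central.

Do the bonds change together or one after the other? I take O1-H1 and then C7-C3. O1-H1 is half changed at 49% of the stretch of the path in which the bonds change. C7-C3 is half changed at 62% of that stretch. The two other bonds come next. N8-H1 is half changed at 49% of that stretch. C2-C3 is half changed at 47% of that stretch. As to the sequence, the blind forecast that O1-H1 would change before C7-C3 along the path has the numbers leaning in its favour: they put O1-H1 ahead, though not by enough on every measure for a firm call. The forecast that the path would run in two stages does not hold: along the path the bonds change in one stage.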